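`O=[C:7]1[CH2:5]/[C:8](=C/c2ccncc2)[O:1]1`

The bonds C5-C8 and C7-O1 have to break in `O=[C:7]1[CH2:5]/[C:8](=C/c2ccncc2)[O:1]1>>O=[C:7]=[CH2:5].C(c1ccncc1)=[C:8]=[O:1]`, and no new pair of atoms has to be joined. The step drawn here, read from left to right, is a [2+2] cycloreversion of a 4-alkylidene beta-lactone to two ketenes. The reactant `O=[C:7]1[CH2:5]/[C:8](=C/c2ccncc2)[O:1]1` has a four-membered ring made of O1, C7, C5 and C8. C7 is the carbonyl carbon of the lactone, bonded to the exocyclic oxygen, to the ring oxygen O1 and to the methylene carbon C5. C8 is bonded to C5 and O1 and carries an exocyclic double bond to a methine carbon, which bears a pyridine ring through the position opposite the ring nitrogen. Loss of C5-C8 and C7-O1 gives two fragments, one holding C5 and C7, the other holding C8 and O1. C5-C7 rises to a double bond in the parent ketene `[CH2:5]=[C:7]=O`, with C5 as its methylene end. O1-C8 rises to a double bond in `[O:1]=[C:8]=Cc1ccncc1`, the ketene in which C8 lies between O1 and the pyridine-bearing methine carbon. The zero of every barrier is the reactant at its lowest located minimum; every barrier here is an electronic energy at B3LYP-D3(BJ)/def2-SVP; the geometries are those optimised in the gas phase, and a solvent model enters by single-point energies on them. For this step the calculation gives a barrier of 43.5 kcal/mol in the gas phase and of 36.0 kcal/mol in a conductor-like polarizable continuum model of acetonitrile; the shift with the change of medium is -7.5 kcal/mol. Looking at all 55 counted steps of this class, this change of medium moves the barrier by -4.7 kcal/mol in the median; -7.1 kcal/mol to -2.9 kcal/mol covers eight of ten steps; this step, itself counted, lies below that span. If a further step of this class is in question, its barrier in the gas phase less 4.7 kcal/mol stands for the one in the conductor-like model of acetonitrile, the margin being 2.4 kcal/mol, the span's greatest distance from the median; that margin is on the change of medium alone; at 2.4 kcal/mol the margin is over half of the median's 4.7 kcal/mol: the rule says which way the barrier shifts rather than how far. Taking this step as the case, 43.5 kcal/mol less 4.7 kcal/mol is 38.8 kcal/mol; in the conductor-like model of acetonitrile the calculation finds 36.0 kcal/mol; the gap, 2.8 kcal/mol, lies outside the margin; without the 4.7 kcal/mol of the rule the gap is 7.5 kcal/mol.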